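Look at this reaction with me: `Fc1c(F)c(F)c([C:9]#[N+:3][S-:1])c(F)c1F.C[C:5]#[C:8]CO>>C[c:5]1[c:9](-c2c(F)c(F)c(F)c(F)c2F)[n:3][s:1][c:8]1CO`. The forecaster thought that the left-hand molecule should be a reactive and fragile species of high energy. The step drawn here, read from left to right, is a 1,3-dipolar cycloaddition of a nitrile sulfide to an alkyne. Partner A is `Fc1c(F)c(F)c([C:9]#[N+:3][S-:1])c(F)c1F`, which bears S1, N3 and C9, and partner B is `C[C:5]#[C:8]CO`, which bears C5 and C8.

Read the drawing before anything else. C9 carries the pentafluorophenyl ring and is bonded to N3, and N3 is bonded to S1. In partner B, C5 carries the methyl group and C8 carries the hydroxymethyl group. Two bonds form, C9-C5 and S1-C8. The product carries a five-membered ring with sulfur and nitrogen next to each other.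

How long should the two new bonds be at the transition state? The forecaster reasoned that a large and soft sulfur end would keep a long bond to carbon. It thought that sulfur would interact weakly at this stage. It reasoned that S1-C8 should therefore stand clearly longer than C9-C5 at that point.

And where on the path should the transition state lie? The forecaster argued that forming the ring from a high-energy dipole should be strongly exergonic. It pictured two partial bonds with the partners still well separated. It concluded that the transition state would be early.

How high should the barrier be? The forecaster assumed that the cost of bringing the partners together would already be paid in the complex. It reasoned that the linear dipole and the linear alkyne should pay for bending. It expected the pentafluorophenyl ring near C9 to add to that cost.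

Now open the calculation and take the lengths one at a time. What does the saddle point show for the carbon-carbon contact? The optimised structure has C9-C5 measuring 2.40 Å at the transition state. The forecast of 2.20 Å for C9-C5 came out 0.20 Å too short. And the sulfur side? That bond comes in with S1-C8 measuring 2.68 Å. The forecast of 2.50 Å for S1-C8 came out 0.18 Å too short. Where do these two bonds end up? The path closes with C9-C5 measuring 1.44 Å at the product end of the path and S1-C8 measuring 1.73 Å.

You want a measure of progress next. The charges are IAO charges and the bond orders are of Wiberg's kind, in the IAO basis, at B3LYP-D3(BJ)/def2-SVP. The saddle point carries a bond order of 0.20 for C9-C5 at the transition state and a bond order of 0.21 for S1-C8. What of the bonds inside the two starting partners? At that same point you find a bond order of 2.16 for C9-N3 and a bond order of 2.55 for C5-C8. Put the two forming bonds side by side: C9-C5 stands at 16% of its change in bond order, and S1-C8 stands at 18% of its change in bond order. On average the two forming bonds stand at 17% of their change in bond order. S1-C8 and C9-C5 are about equally far along at the transition state. Where on the path does that leave the saddle point? The blind forecast that the transition state would be early holds: the transition state is early. As for the course of the path, the path runs in one stage.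

Now for the energies. Energies are given in free energy (harmonic, 1 M) at ωB97X-D/def2-TZVP//B3LYP-D3(BJ)/def2-SVP in the gas phase, unless something else is named, and a barrier is counted from the complex of the two partners. The frontier orbitals come first, and the gap from the HOMO of partner A to the LUMO of partner B at B3LYP-D3(BJ)/def2-SVP, 6.9 eV, is larger than the gap from the HOMO of partner B to the LUMO of partner A at B3LYP-D3(BJ)/def2-SVP, 4.4 eV. What does it cost to reshape each partner for the saddle point? The electronic distortion energy of partner B at B3LYP-D3(BJ)/def2-SVP in the gas phase, 9.9 kcal/mol, is smaller than that of partner A, 13.6 kcal/mol. What do the two distorted partners get back from each other? The calculation gives an electronic interaction energy of -17.1 kcal/mol between the two distorted partners at the transition state at B3LYP-D3(BJ)/def2-SVP in the gas phase. And the whole step, from end to end? The path delivers a -70.2 kcal/mol reaction energy in free energy (harmonic, 1 M) between the minima at the two ends of the path at ωB97X-D/def2-TZVP//B3LYP-D3(BJ)/def2-SVP in the gas phase. One reference point for the climb comes next, a 6.3 kcal/mol barrier in electronic energy above the separated molecules at B3LYP-D3(BJ)/def2-SVP in the gas phase. Now the barrier itself: the climb comes out as a 23.5 kcal/mol barrier in free energy (harmonic, 1 M) above the complex of the two partners at ωB97X-D/def2-TZVP//B3LYP-D3(BJ)/def2-SVP in the gas phase. The blind forecast of 17.0 kcal/mol for the barrier in free energy (harmonic, 1 M) above the complex of the two partners at ωB97X-D/def2-TZVP//B3LYP-D3(BJ)/def2-SVP in the gas phase came out 6.5 kcal/mol too low.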